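The drawing comes first: `c1c2c(SCc3ccccc3)ncnc2n(C[C:5]#[CH:3])n1.C1CC([N:6]=[N+:9]=[N-:2])CCC1>>n1cnc(SCc2ccccc2)c2c1n(nc2)C[c:5]1[n:2][n:9][n:6]([cH:3]1)C1CCCCC1`. The substrate is a fused pair of rings, one six-membered and one five-membered, with four ring nitrogens between them. The six-membered ring bears a benzyl group through sulfur. A nitrogen of the five-membered ring carries a methylene group, and that methylene group carries the alkyne. C5 is the alkyne carbon on the methylene group, and C3 is the alkyne carbon with the hydrogen. The cyclohexyl azide has N6 on the cyclohexyl ring, N9 in the middle and N2 at the tip. Two bonds form, C3-N6 and C5-N2. In the product the cyclohexyl ring stays on N6, the methylene group stays on C5, and a new ring closes through C3, C5, N2, N9 and N6.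

The drawing shows a cycloaddition of an azide to a terminal alkyne that gives the 1,4-triazole.

The forecaster had the structures, the bonds that change, the method and what was asked, and no number. The forecaster reasoned that the alkyne was unactivated apart from a mild inductive pull from the heteroaryl nitrogen. It expected the methylene group to keep that pull from lowering the barrier much. It thought the main cost would be bending the azide and the alkyne into shape. The forecaster concluded that the barrier should sit close to that of the smallest alkyl azide and alkyne pairs. It expected dispersion contact between the cyclohexyl ring and the fused rings to bring that figure down slightly.

The forecaster expected both forming bonds to be long but unequal. It reasoned that C3-N6 should be the shorter because the internal nitrogen would carry more of the nucleophilic density and the open alkyne terminus would allow closer approach. The forecaster guessed that C5-N2 would be the longer of the two.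

Now the numbers.

The source of the structures and energies is OrbMol v2, a neural network potential. The potential stands in for ωB97M-V with def2-TZVPD. Geometries and energies both carry a correction from a small network taught on related steps at the potential's target DFT level.

Barriers count from the isolated molecules, as gas-phase electronic energy.

The height of this step comes out as a 16.6 kcal/mol barrier. The blind forecast of 18.5 kcal/mol for the barrier ended up 1.9 kcal/mol too high. Set beside that climb stands a reaction energy that comes to -80.0 kcal/mol, between the separated, relaxed molecules of the two sides. The path started from a single starting conformer.

Next, the state of the bonds. GFN2-xTB gave charges and Wiberg bond orders. The alkyne and the azide show a C3-C5 bond order of 2.60 in the transition state, an N6-N9 bond order of 1.47 and an N9-N2 bond order of 2.11. The two new contacts show a C3-N6 bond order of 0.26 and a C5-N2 bond order of 0.25.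

For a yardstick on distances, the computation finds C3-N6 measuring 1.35 Å at the path's end and a C5-N2 distance of 1.35 Å at the path's product end.

The optimised transition state has C3-N6 of length 2.11 Å at the saddle point. The forecast of 2.05 Å for C3-N6 proved 0.06 Å too short. On the other side of the forming ring there is a C5-N2 distance of 2.18 Å at the saddle point. The guess of 2.24 Å for C5-N2 proved 0.06 Å too long.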